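The job in `O=c1o[cH:2][cH:3][cH:7][cH:1]1.COB(OC)[CH:9]=[CH2:5]>>COB(OC)[C@H:9]1[C@H:2]2OC(=O)[C@H:1]([CH:7]=[CH:3]2)[CH2:5]1` is to make two new bonds, C1-C5 and C2-C9, out of the double bonds of the two partners: C1-C7, C3-C2 and C5-C9 each drops to a single bond, and C7-C3 rises to a double bond.

The step drawn here, read from left to right, is a Diels-Alder reaction of a 2-pyrone with an alkene.

I take the partners in turn, the way I look at any pair of starting materials. The pyrone `O=c1[cH:1][cH:7][cH:3][cH:2]o1` is a six-membered ring of five carbons and one oxygen. One of those carbons is a carbonyl carbon, and it stands between the ring oxygen and C1. Going round the ring from the oxygen, away from the carbonyl carbon, the atoms run C2, C3, C7, C1. C2 and C1 are the two ends of that four-carbon stretch, and they are the atoms that take up the new bonds. C2 bears one hydrogen and is bonded directly to the ring oxygen. C1 bears one hydrogen and is bonded directly to the carbonyl carbon. C3 and C7, in the middle of the stretch, also bear one hydrogen each and take up no new bond.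

The alkene `[CH2:5]=[CH:9]B(OC)OC` has two carbons to offer. C5 is a plain methylene end, with two hydrogens on it. C9 bears one hydrogen and a boron atom, and that boron carries two methoxy groups. The drawn reaction pairs the ends like this: C9, with the boron on it, goes onto C2, next to the ring oxygen, and the methylene end C5 goes onto C1, next to the carbonyl carbon.

Now the product `COB(OC)[C@@H:9]1[CH2:5][C@H:1]2[CH:7]=[CH:3][C@@H:2]1OC2=O`. Follow its skeleton from C1 through C7, C3, C2 and C9 to C5 and back to C1. That path is a new carbon ring, and it has six members. The ester link of the pyrone stays whole and now spans C2 and C1 as a bridge, which makes the product a bridged bicyclic lactone. C2 keeps its ring oxygen and C1 keeps its carbonyl carbon. The boron group stays on C9, and C5 stands as a methylene between C1 and C9. The one carbon-carbon double bond left in the product is C7-C3, with one hydrogen on each of its carbons.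

At B3LYP-D3(BJ)/def2-SVP in the gas phase: electronic energies, counted from the complex of the two partners; a bond's progress is the share made of its change in Wiberg bond order between the path's two ends. The step has a barrier of 21.3 kcal/mol and a reaction energy of -15.3 kcal/mol. At the saddle point C1-C5 measures 2.20 Å (bond order 0.39) and C2-C9 measures 2.17 Å (bond order 0.39). On the mean the two forming bonds have come 41% of their way at the saddle point; the 181 steps of its class computed alike show a median of 40%, eight of ten between 37% and 43%: this step lies inside that span. Halved at the median of their reaction energies, -14.4 kcal/mol, these steps show a median of 40% at the saddle points of the more downhill half and of 41% in the other half: within a point of each other: in this class the two halves do not part; this step is of the more downhill half. The 167 classes computed alike, cut in three by their median reaction energies: in the most downhill third (-107.9 kcal/mol to -35.0 kcal/mol) the classes' saddle points lie at a median of 26%, in the middle third at 39%, in the third at the uphill end (-7.8 kcal/mol to +38.4 kcal/mol) at 51%; this step's class, at -14.4 kcal/mol, is of the middle third; for related steps textbooks know this direction, the more downhill the earlier the saddle point, as the Hammond postulate. A next step of this step's class has 3 points to allow for around the class's median: eight of ten or more of its steps keep within that. At the more reliable ωB97M-V/def2-TZVP the median reaction energy for this step's class would be about -21 kcal/mol in place of -14.4 kcal/mol.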